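`COC(OC)[C:8](=[O:5])[C:7](C)(C)[C:6](=[O:4])[O-:9]`

Notes to self on this step. C7 is a quaternary carbon: it carries two methyl groups and sits between the carboxylate carbon C6 and the ketone carbon C8. C8 carries the ketone oxygen O5 and the dimethoxymethyl group. The negative charge is drawn on O9. The reaction as drawn: `COC(OC)[C:8](=[O:5])[C:7](C)(C)[C:6](=[O:4])[O-:9]>>COC(OC)[C:8]([O-:5])=[C:7](C)C.[C:6](=[O:4])=[O:9]`. The step drawn here, read from left to right, is a loss of carbon dioxide from a beta-keto carboxylate.

Reading the two sides against each other: C6-C7 breaks, and C6 leaves with O4 and O9 as carbon dioxide. O9-C6 rises to a double bond. On the side that stays, C7-C8 rises to a double bond, C8-O5 drops to a single bond, and O5 ends up with the negative charge.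

The forecaster reasoned that the electron pair left on C7 would flow into the ketone. It judged that losing carbon dioxide would relieve compression at C7, and it expected the alkyl groups to stabilize the new double bond. The dimethoxymethyl group on C8 should stabilize the growing negative charge on O5. The forecaster assumed that the carboxylate would be the best-solvated form of the anion, and it reasoned that moving the charge onto an enolate oxygen would give up some of that stabilization. The forecaster concluded that the methyl groups and the acetal would reduce the barrier somewhat and that the reaction would be mildly exothermic on the electronic surface.

How high is the climb to the saddle point? The same saddle point carries several barriers, one for each kind of energy, so the convention comes first. What follows is electronic energy at ωB97M-V/def2-TZVP on geometries from B3LYP-D3(BJ)/ma-def2-SVP (with p functions on hydrogen) in a conductor-like polarizable continuum model of water, with each barrier counted from the reactant at its lowest located minimum, wherever nothing else is named; the geometries were optimised in that medium too. For this loss of the C6-C7 bond, the calculation finds a 25.4 kcal/mol barrier at ωB97M-V/def2-TZVP//B3LYP-D3(BJ)/ma-def2-SVP (with p functions on hydrogen) in a conductor-like polarizable continuum model of water, in electronic energy, above the reactant at its lowest located minimum. On the height of the climb, the blind forecast of 23.0 kcal/mol for the barrier in electronic energy above the reactant at its lowest located minimum at ωB97M-V/def2-TZVP//B3LYP-D3(BJ)/ma-def2-SVP (with p functions on hydrogen) in a conductor-like polarizable continuum model of water came out 2.4 kcal/mol too low.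

Now the ladder of energies for that saddle point. The first rung is a 22.9 kcal/mol barrier at ωB97M-V/def2-TZVP//B3LYP-D3(BJ)/ma-def2-SVP (with p functions on hydrogen) in a conductor-like polarizable continuum model of water, in electronic energy with zero-point energy, above the reactant at its lowest located minimum. Thermal terms lead to a 23.4 kcal/mol barrier at ωB97M-V/def2-TZVP//B3LYP-D3(BJ)/ma-def2-SVP (with p functions on hydrogen) in a conductor-like polarizable continuum model of water, in enthalpy, above the reactant at its lowest located minimum. The next rung is a 22.1 kcal/mol barrier at ωB97M-V/def2-TZVP//B3LYP-D3(BJ)/ma-def2-SVP (with p functions on hydrogen) in a conductor-like polarizable continuum model of water, in free energy (harmonic, 1 atm), above the reactant at its lowest located minimum.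

The low-mode treatment after Grimme gives each vibration an entropy between that of a harmonic oscillator and that of a free rotor, closer to the rotor the softer the vibration, while zero-point energy and enthalpy stay harmonic. With it the calculation arrives at a 22.1 kcal/mol barrier at ωB97M-V/def2-TZVP//B3LYP-D3(BJ)/ma-def2-SVP (with p functions on hydrogen) in a conductor-like polarizable continuum model of water, in free energy (low modes after Grimme, 1 atm), above the reactant at its lowest located minimum. Moving the standard state brings a 22.1 kcal/mol barrier at ωB97M-V/def2-TZVP//B3LYP-D3(BJ)/ma-def2-SVP (with p functions on hydrogen) in a conductor-like polarizable continuum model of water, in free energy (harmonic, 1 M), above the reactant at its lowest located minimum. With both in place there stands a 22.1 kcal/mol barrier at ωB97M-V/def2-TZVP//B3LYP-D3(BJ)/ma-def2-SVP (with p functions on hydrogen) in a conductor-like polarizable continuum model of water, in free energy (low modes after Grimme, 1 M), above the reactant at its lowest located minimum.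

Back to bare electronic energy, this time across the levels, on unchanged geometries. The barrier in electronic energy above the reactant at its lowest located minimum in a conductor-like polarizable continuum model of water, always with the saddle point and the minima on both sides as optimised at B3LYP-D3(BJ)/ma-def2-SVP (with p functions on hydrogen), comes to 24.1 kcal/mol at B3LYP-D3(BJ)/ma-def2-SVP (with p functions on hydrogen), 20.4 kcal/mol at B3LYP-D3(BJ)/def2-TZVP, 23.4 kcal/mol at PBE0-D3(BJ)/def2-TZVP and 25.4 kcal/mol at ωB97M-V/def2-TZVP.

Last, where the step leads. The path ends with a reaction energy of 23.4 kcal/mol at ωB97M-V/def2-TZVP//B3LYP-D3(BJ)/ma-def2-SVP (with p functions on hydrogen) in a conductor-like polarizable continuum model of water, in electronic energy, between the minima at the two ends of the path. The same two minima also show a reaction energy of 23.0 kcal/mol at B3LYP-D3(BJ)/ma-def2-SVP (with p functions on hydrogen) in a conductor-like polarizable continuum model of water, in electronic energy, between the minima at the two ends of the path. The separated products come with a reaction energy of 27.1 kcal/mol at ωB97M-V/def2-TZVP//B3LYP-D3(BJ)/ma-def2-SVP (with p functions on hydrogen) in a conductor-like polarizable continuum model of water, in electronic energy, between the separate, relaxed molecules of the two sides. The blind forecast of -7.0 kcal/mol for the reaction energy in electronic energy between the separate, relaxed molecules of the two sides at ωB97M-V/def2-TZVP//B3LYP-D3(BJ)/ma-def2-SVP (with p functions on hydrogen) in a conductor-like polarizable continuum model of water came out 34.1 kcal/mol too low.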